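The forecaster thought at once of what the five-membered ring would have to give up. The starting molecule is `C[c:7]1[nH][c:8](O)[c:5](C)[c:2]1C`, a ring of four carbons and one nitrogen with a hydroxyl group on C8 and methyl groups on C5, C2 and C7. The product is `C[C:2]1=[C:5](C)[C:8]2(O)N[C:7]12C`. C7 and C8 are the two carbons on either side of the nitrogen, and the bond C8-C7 forms across the ring, so the nitrogen ends up in a three-membered ring that shares an edge with a four-membered one.

What did the forecaster make of that? The forecaster reasoned that the cyclic conjugation of the starting ring would be lost entirely. It reasoned that two small rings sharing an edge should place the product high above the reactant. The forecaster judged that the methyl groups and the hydroxyl group would neither help nor hinder much. From a product so high in energy, the forecaster inferred that the transition state should be late. It expected C7 and C8 to be drawn closer together there than in an ordinary ring closure. The forecaster expected a very large barrier.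

What has to be known to test this? To begin with, the geometry at the saddle point. The calculation gives C8-C7 at 1.98 Å at the transition state, and the finished bond shows C8-C7 at 1.48 Å at the product end of the path. How much bonding is there at that distance? One convention is needed here: by bond order is meant the Wiberg bond order in the IAO basis, by charge the IAO charge, at B3LYP-D3(BJ)/def2-SVP. The calculation then gives a bond order of 0.41 for C8-C7 at the transition state, and C8-C7 has made 38% of its change in bond order. What of the other ring bonds at that point? The calculation finds a bond order of 1.69 for C5-C2 and a bond order of 1.05 for C7-C2. As for the course of the path, along the path the bonds change in one stage.

How high is the climb? That question needs a convention as well: energies are given in electronic energy at M06-2X/def2-TZVP//B3LYP-D3(BJ)/def2-SVP in the gas phase, unless something else is named, and a barrier is counted from the minimum at the reactant end of the path. The calculation gives a barrier of 98.3 kcal/mol in electronic energy above the minimum at the reactant end of the path at M06-2X/def2-TZVP//B3LYP-D3(BJ)/def2-SVP in the gas phase. Where does the product lie? The calculation gives a reaction energy of 67.6 kcal/mol in electronic energy between the minima at the two ends of the path at M06-2X/def2-TZVP//B3LYP-D3(BJ)/def2-SVP in the gas phase.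

Now the verdicts, item by item. On the length of the new bond: the blind forecast of 2.05 Å for C8-C7 at the transition state came out 0.07 Å too long, which counts as a hit. On the position of the saddle point along the path: the blind forecast that the transition state would be late does not hold: the transition state is early. On the height of the climb: the blind forecast of 72.0 kcal/mol for the barrier in electronic energy above the minimum at the reactant end of the path at M06-2X/def2-TZVP//B3LYP-D3(BJ)/def2-SVP in the gas phase came out 26.3 kcal/mol too low.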